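Let us start with what the drawing gives us. On the left we put `C[C:1](Cl)=[C:9]=O`, a ketene. Its C1 carries a methyl group and a chlorine, and its central carbon C9 has a double bond to C1 and another to its own oxygen. Beside it we put `CC(C)[CH:4]=[O:3]`, an aldehyde. Its carbonyl carbon C4 carries an isopropyl group and one hydrogen, and it has a double bond to O3. Each reacting carbon therefore has its substituents right on it, with the methyl group and the chlorine on one partner and the isopropyl group on the other.

Now we write the whole change across the board: `C[C:1](Cl)=[C:9]=O.CC(C)[CH:4]=[O:3]>>CC(C)[C@H:4]1[C@@:1](C)(Cl)[C:9](=O)[O:3]1`. C1-C4 forms and C9-O3 forms, while C1-C9 drops to a single bond and C4-O3 drops to a single bond. The product is a four-membered lactone. The fork lies in its arrangement and in nothing else, because the same bonds change on both paths. We name each path after its product: the cis lactone `CC(C)[C@@H]1OC(=O)[C@]1(C)Cl` and the trans lactone `CC(C)[C@H]1OC(=O)[C@]1(C)Cl`.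

What would one expect from the drawing alone? The forecaster reasoned that the cis lactone would put the isopropyl group beside the chlorine and away from the methyl group. To the forecaster, ring closure would bring the isopropyl group past one of the two groups on C1. The forecaster judged that the single chlorine atom would be the more compact neighbour, and that the methyl group would reach out further with its hydrogens. It thought that the electronic effect of the chlorine would cancel between the paths. The forecaster expected that the cis lactone path would have the lower barrier.

Now the energies. The level is ωB97M-V/def2-TZVP//B3LYP-D3(BJ)/def2-SVP in the gas phase and the energies are given in electronic energy, unless something else is named; a barrier is counted from the separated molecules. The blind forecast that the cis lactone path would have the lower barrier does not hold: the barrier in electronic energy above the separated molecules at ωB97M-V/def2-TZVP//B3LYP-D3(BJ)/def2-SVP in the gas phase on the cis lactone path, 20.0 kcal/mol, and that on the trans lactone path, 19.9 kcal/mol, are about the same.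

Setting the two paths side by side on the board, the barrier in electronic energy above the separated molecules at ωB97M-V/def2-TZVP//B3LYP-D3(BJ)/def2-SVP in the gas phase of the trans lactone path and that of the cis lactone path lie 0.1 kcal/mol apart, which counts as about the same. The trans lactone path and the cis lactone path lie too close to name a winner.

We turn to the saddle points themselves and ask what each one looks like. As for our terms, by bond order is meant the Wiberg bond order in the IAO basis, by charge the IAO charge, at B3LYP-D3(BJ)/def2-SVP. Where do the two saddle points sit along their paths? The transition state is early in both paths. Take the new carbon-carbon bond: C1-C4 at the transition state of the cis lactone path, 2.28 Å, is shorter than that bond at the transition state of the trans lactone path, 2.36 Å. Then the new carbon-oxygen bond: C9-O3 at the transition state of the cis lactone path, 1.90 Å, is longer than that bond at the transition state of the trans lactone path, 1.83 Å. On the progress of the two bonds in the cis lactone path, C9-O3 and C1-C4 are about equally far along at the transition state of the cis lactone path.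

Now the charges, atom by atom. The two paths are about the same in the charge on C1, the charge on C9 and the charge on C4, all at the transition state. We turn to the aldehyde oxygen, where the charge on O3 at the transition state of the cis lactone path, -0.44 e, is more negative than that at the transition state of the trans lactone path, -0.40 e.

At the product end of the two arrows, the reaction energy in electronic energy between the separate, relaxed molecules of the two sides at ωB97M-V/def2-TZVP//B3LYP-D3(BJ)/def2-SVP in the gas phase on the cis lactone path, -40.5 kcal/mol, and that on the trans lactone path, -39.7 kcal/mol, are about the same. One last pair of barriers goes on the board: the barrier in electronic energy above the separated molecules at B3LYP-D3(BJ)/def2-SVP in the gas phase on the cis lactone path, 16.3 kcal/mol, and that on the trans lactone path, 16.5 kcal/mol, are about the same.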